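The bonds to be made in `C[C:7]#[N+:2][CH2-:6].CCS[CH:9]=[CH2:3]>>CCS[C@H:9]1[C:7](C)=[N:2][CH2:6][CH2:3]1` are C7-C9 and C6-C3. On the alkene side, one component of a double bond has to be given up: C9-C3 drops to a single bond. The step drawn here, read from left to right, is a 1,3-dipolar cycloaddition of a nitrile ylide to an alkene.

The ylide, `[CH2-:6][N+:2]#[C:7]C`, brings three reacting atoms in a row: C7, N2 and C6. C7 carries a methyl group and, as drawn, a triple bond to N2. N2 bears the formal positive charge and is linked by a single bond to C6, a methylene end with two hydrogens and the formal negative charge. The two formal charges thus sit on neighbouring atoms, and the ylide as a whole is neutral. The alkene, `[CH2:3]=[CH:9]SCC`, is ethyl vinyl sulfide. C9 bears one hydrogen and the sulfur atom, which in turn carries the ethyl group; C3 is a methylene end with two hydrogens. The sulfur atom, its ethyl group and the methyl group on C7 take part in neither new bond.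

The pairing as drawn joins the methyl-bearing carbon of the ylide to the sulfur-bearing carbon of the alkene, and the methylene end of the ylide to the methylene end of the alkene. The ylide supplies three ring atoms and the alkene two. The product, `CCS[C@@H:9]1[CH2:3][CH2:6][N:2]=[C:7]1C`, holds a new five-membered ring without formal charges. In it C7 bears the methyl group and a double bond to N2, C6 and C3 are neighbouring methylene groups, and C9 bears hydrogen and the ethylthio group as a stereocentre, drawn in one configuration.

Geometries from B3LYP-D3(BJ)/def2-SVP; on them electronic energies in the gas phase, barriers from the complex of the two partners. The two molecules first bind to a complex that lies 5.9 kcal/mol below them at B3LYP-D3(BJ)/def2-SVP; from the separated molecules the saddle point stands at 1.7 kcal/mol: the barriers here count from the complex, where the climb starts. One caution: in a basis of this size each partner borrows the other's basis functions once the two are close, which lowers the complex and the transition state by a few kcal/mol against the separated molecules (basis-set superposition). At B3LYP-D3(BJ)/def2-SVP this step's barrier is 7.6 kcal/mol, at B3LYP-D3(BJ)/def2-TZVP 7.7 kcal/mol: a move by +0.1 kcal/mol. In its class, 193 steps computed alike, the same change comes to +0.3 kcal/mol in the median and to between -0.3 kcal/mol and +0.7 kcal/mol in eight of ten: this step lies inside that span. The class's median move, +0.3 kcal/mol, is small: what counts on a next step of this class computed alike is the allowance: the barrier at B3LYP-D3(BJ)/def2-SVP with the median added came within 0.6 kcal/mol of the barrier at B3LYP-D3(BJ)/def2-TZVP in eight of ten or more of these steps. This step's own sum, 7.9 kcal/mol, misses its barrier at B3LYP-D3(BJ)/def2-TZVP by 0.2 kcal/mol: within the allowance; with nothing added the two barriers lie 0.1 kcal/mol apart; this step is one of the 193 steps counted.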